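Which bonds have to be made and broken in `c1cc(-c2cn[c:4]([N:8]=[N+:3]=[N-:5])[n:2]c2)co1>>c1cc(-c2cn[c:4]3[n:8][n:3][n:5][n:2]3c2)co1`, and how high is the barrier to doing it?

Take the bonds by their labels. One bond has to be made: N2-N5 forms, and it joins N5, the terminal nitrogen of the azide, to N2, a nitrogen of the pyrimidine ring. No bond has to break outright. Among the other bonds that change are C4-N8 and N3-N5. Both stay in place from reactant to product and alter in computed bond order only, which the drawn structures need not show.

Now read the reactant, `c1cc(-c2cn[c:4]([N:8]=[N+:3]=[N-:5])[n:2]c2)co1`, atom by atom. C4 is bonded to both ring nitrogens of the pyrimidine, one of which is N2, and C4 also carries the azide chain. Walk along that chain and you pass N8, then N3, which bears a formal plus charge, then N5, which bears a formal minus charge. The ring carbon opposite C4 carries a furan, joined through a carbon that is not bonded to the furan oxygen. The furan and the remaining pyrimidine atoms have no bond among those that change.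

N5 is already tied to N2 through N3, N8 and C4, so one new bond closes a ring. The product, `c1cc(-c2cnc3nnnn3c2)co1`, has a five-membered ring of four nitrogens and one carbon, a tetrazole, fused to the six-membered pyrimidine ring. The formal charges of the azide are gone from the product as drawn. No hydrogen moves, and nothing is added or lost, so reactant and product are isomers.

So how high is the pass on the way to this ring?

No structure was relaxed in a solvent: each number there rests on single points at the gas-phase geometries and is set against the gas phase; energies are electronic, at B3LYP-D3(BJ)/def2-SVP, the barrier counted from the minimum at the reactant end of the path; 0.5 kcal/mol or less counts as about the same. The calculation gives this ring closure a barrier of 24.8 kcal/mol in the gas phase. In acetonitrile the conductor-like model lowers the barrier by 2.1 kcal/mol and SMD lowers it by 3.1 kcal/mol. In toluene the conductor-like model lowers the barrier by 1.0 kcal/mol and SMD lowers it by 1.7 kcal/mol. Acetonitrile leaves the barrier 1.1 kcal/mol below where toluene leaves it, both in the conductor-like model. By charge is meant the IAO charge. The labelled atoms are C4 and N2 of the pyrimidine ring and N8, N3 and N5 of the azide chain; at them N2-N5 forms, and C4-N8 and N3-N5 change in bond order. At the transition state the labelled atoms bear 0.39 e less charge, signs aside, than at the reactant end of the path. In every 100 steps computed alike whose labelled atoms bear over 0.10 e less charge, signs aside, at the transition state, acetonitrile in the conductor-like model lowers the barrier in 31, raises it in 32 and leaves it about the same in 37: this step belongs to the 31 with the lower barrier; in SMD acetonitrile lowers this step's barrier.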